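Question: for the rearrangement `C/[N:3]=[C:5](/C)[C@H:9](N)[OH:4]>>C[N:3]1[C@:5](C)([OH:4])[C@H:9]1N`, how high is the barrier, how long are the changing bonds at the saddle point, and where on the path does that saddle point lie?

The forecaster's first thought was that three changes would have to happen at once. The structures as drawn show them. In the reactant `C/[N:3]=[C:5](/C)[C@H:9](N)[OH:4]` the hydroxyl oxygen O4 is bonded to C9, which also carries the amino group, and C9 is bonded to the imine carbon C5, which carries a methyl group. In the product `C[N:3]1[C@H:9](N)[C@@:5]1(C)[OH:4]` the atoms N3, C5 and C9 make up a three-membered ring, and the hydroxyl group is bonded to C5. The bond C9-O4 breaks. The bond C5-O4 forms. The bond C9-N3 closes the ring, while C5-N3 drops to a single bond.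

The forecaster pictured the step as a shift of oxygen from one carbon to its neighbour, coupled to a ring closure. It reasoned that the oxygen would have to bridge the two carbon atoms on its way across. The forecaster argued that the imine double bond would be given up with no strong partner to drive the change. The amino group on C9 was thought to steady positive character there as the oxygen leaves, and the methyl group on C5 was expected to do the same for that carbon. The forecaster judged both effects too weak to open an easy route, so it expected a costly climb. The forecaster reasoned that a small-ring product would pull the saddle point toward its own side of the path. On the way there, nitrogen should already have come close to C9, and the oxygen should have moved away from it.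

Now the calculation, starting with geometry. The reacting atoms N3, C5, C9 and O4 form a ring of four atoms at the saddle point, which has a single imaginary frequency of 449i cm-1. For the ring-closing bond the optimised structure shows a C9-N3 distance of 2.39 Å at the transition state, set against a C9-N3 distance of 1.47 Å at the product end of the path. The blind forecast of 1.92 Å for C9-N3 at the transition state was 0.47 Å too short. The leaving oxygen starts with a C9-O4 distance of 1.44 Å at the reactant end of the path and reaches a C9-O4 distance of 2.17 Å at the transition state. On this carbon-oxygen distance, the forecast of 2.02 Å for C9-O4 was 0.15 Å too short, which counts as a hit. The new carbon-oxygen bond stands at a C5-O4 distance of 1.67 Å, and in the motion across the saddle point, of the stretching of the three forming and breaking bonds in the imaginary mode, C5-O4 makes up 82%.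

How high is the climb? A word on convention: energies are given in electronic energy at ωB97M-V/def2-TZVP//B3LYP-D3(BJ)/def2-SVP in the gas phase, unless something else is named, and a barrier is counted from the minimum at the reactant end of the path. Two other functionals come in beforehand, with a barrier of 57.4 kcal/mol in electronic energy above the minimum at the reactant end of the path at B3LYP-D3(BJ)/def2-SVP in the gas phase and a barrier of 62.1 kcal/mol in electronic energy above the minimum at the reactant end of the path at M06-2X/def2-TZVP//B3LYP-D3(BJ)/def2-SVP in the gas phase. The reference value is a barrier of 59.8 kcal/mol in electronic energy above the minimum at the reactant end of the path at ωB97M-V/def2-TZVP//B3LYP-D3(BJ)/def2-SVP in the gas phase. As to that height, the blind forecast of 57.0 kcal/mol for the barrier in electronic energy above the minimum at the reactant end of the path at ωB97M-V/def2-TZVP//B3LYP-D3(BJ)/def2-SVP in the gas phase was 2.8 kcal/mol too low. Across the whole step the computed change is an 11.2 kcal/mol reaction energy in electronic energy between the minima at the two ends of the path at ωB97M-V/def2-TZVP//B3LYP-D3(BJ)/def2-SVP in the gas phase.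

How far have the bonds come? Here by bond order is meant the Wiberg bond order in the IAO basis, by charge the IAO charge, at B3LYP-D3(BJ)/def2-SVP. For the breaking bond, C9-O4 has covered 77% of the way to its product bond order at the transition state. For the two forming bonds, C5-O4 has covered 54% of the way to its product bond order, and C9-N3 has covered 14% of the way to its product bond order. The imine bond appears as C5-N3 with a bond order of 1.37. Over these bonds, on average the three forming and breaking bonds stand at 48% of their change in bond order. Concerning the place of the saddle point on the path, the blind forecast that the transition state would be late does not hold: this is a central transition state.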